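Question: which bonds change in the step `C[CH:3]([CH3:6])[C:9](N)(N)[O:2]N>>C[C@@H:3]([O:2]N)[C:9](N)(N)[CH3:6]`, and what margin does its barrier give for a further step with the same bond changes?

On C9 of the reactant sit two amino groups and O2, which carries a further amino group; next to C9 stands C3, which bears one hydrogen and two methyl groups, one of them C6. A carbon-carbon bond forms, a carbon-oxygen bond forms, a carbon-carbon bond breaks and a carbon-oxygen bond breaks: this step and the other members of its class, steps that start from one molecule, taken from two public data sets and computed anew, share this pattern of bonds. In the steps of one class the same bonds change and the same ones share an atom; the members have at most 10 non-hydrogen atoms.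

The reactant is one open-chain molecule, and C9 carries no hydrogen: three of its four substituents are bound to it through nitrogen or oxygen, and the fourth is C3. On the carbon side, C3-C6 breaks, and the methyl carbon C6 becomes bound to C9 as C9-C6 forms. On the oxygen side, C9-O2 breaks, and O2 with its amino group becomes bound to C3 as C3-O2 forms. At the saddle point, C3, C6, C9 and O2 make up the ring of four reacting atoms. The product has a methyl group on C9 beside the two amino groups, and C3, now bearing O2, a methyl group and its hydrogen, is drawn as a stereocentre.

Measured from the minimum at the reactant end of the path, the two barriers share one level, B3LYP-D3(BJ)/def2-SVP in the gas phase, which also gave geometries and harmonic frequencies; in this class one molecule passes through the saddle point. To the electronic barrier is added the change in zero-point energy, the energy that a molecule's vibrations keep even at absolute zero. In electronic energy the barrier is 82.4 kcal/mol, with zero-point energy 78.4 kcal/mol: this step's correction comes to -4.0 kcal/mol. In the 92 steps counted for this class the median correction is -4.3 kcal/mol, four in five from -5.2 kcal/mol to -3.1 kcal/mol; this step's correction lies inside that range. With 4.3 kcal/mol taken off, the electronic barrier met the barrier with zero-point energy within 1.2 kcal/mol in at least four of five counted steps; the same serves for a further step of the class. Applied here the rule yields 78.1 kcal/mol, the calculation 78.4 kcal/mol; that leaves 0.3 kcal/mol, which is inside the margin.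

How often such an estimate holds was counted on some computed cases of the class; for further cases it may hold less often.

This step's electronic barrier is better taken from ωB97M-V/def2-TZVP, which on the same geometries gives 89.7 kcal/mol.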